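What bonds have to be made and broken to go across `COC(=O)C[C:8]#[N+:9][S-:3].CO[C:5](C)=[CH2:1]>>COC(=O)C[C:8]1=[N:9][S:3][C@@:5](C)(OC)[CH2:1]1`, and how high is the barrier in the way?

Two bonds form here, C8-C1 and S3-C5, and nothing breaks outright. C8-N9 drops from a triple to a double bond, and C1-C5 drops to a single bond. Let's read that off the structures, one partner at a time.

Take the left-hand partner. Its chain runs from the methyl ester through a methylene group to C8. C8 is triple-bonded to N9, which carries a formal plus charge and holds S3, which carries a formal minus charge. So this partner offers three atoms in a row, C8, N9 and S3, and the two ends of that row, C8 and S3, are the atoms that take new bonds.

The right-hand partner brings a carbon-carbon double bond. C5 carries a methyl group and a methoxy group, and C1 is a bare methylene end. C8 joins the methylene end C1, and S3 joins C5, the carbon with the two substituents. With those two links a ring closes: C8, N9, S3, C5 and C1 make up a five-membered ring in the product.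

The formal charges are gone from the product. N9 is a neutral ring nitrogen, double-bonded to C8 and singly bonded to S3. C5 now has four different groups on it, the methyl, the methoxy, S3 and C1, so it is a stereocentre, drawn with one definite configuration. The ester side chain stays on C8, untouched. Both new bonds belong to the same step.

How high is the barrier to that ring closure?

No structure was relaxed in a solvent: each number there rests on single points at the gas-phase geometries and is set against the gas phase; energies are electronic, at B3LYP-D3(BJ)/def2-SVP, the barrier counted from the complex of the two partners; 0.5 kcal/mol or less counts as about the same. Both partners enter this step whole, with C8 and C1 as one pair of atoms to be joined and S3 and C5 as the other. The calculation finds a barrier of 11.8 kcal/mol in the gas phase for this step. For acetonitrile, the conductor-like model raises the barrier by 0.5 kcal/mol; SMD raises it by 0.7 kcal/mol: the first counts as about the same as in the gas phase. For toluene, the conductor-like model raises the barrier by 0.2 kcal/mol; SMD raises it by 0.5 kcal/mol: both count as about the same as in the gas phase. Between the two solvents in the conductor-like model the barrier differs by 0.3 kcal/mol, which counts as about the same. The charges are IAO charges. The labelled atoms are the nitrile carbon C8, its neighbour N9, the end sulfur S3 and the alkene carbons C5 and C1; C8-C1 and S3-C5 form at them, C8-N9 drops to a double bond and C1-C5 drops to a single bond. At the transition state the labelled atoms bear about as much charge, signs aside, as at the reactant end of the path. Of every 100 steps computed alike whose labelled atoms bear about as much charge, signs aside, at the transition state, acetonitrile in the conductor-like model lowers the barrier in 48, leaves it about the same in 35 and raises it in 17: this step is one of the 35 with about the same barrier; in SMD acetonitrile raises this step's barrier.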